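`C/[CH:5]=[CH:1]/[CH:2]=[CH2:6].Fc1cccc(C[CH:8]=[O:3])c1`

What does a methyl group on C5 of the diene do to the addition of that diene across the carbonyl group of the aldehyde `O=CCc1cccc(F)c1`?

The answer starts from the drawn structures. In the methyl member, `C/[CH:5]=[CH:1]/[CH:2]=[CH2:6].Fc1cccc(C[CH:8]=[O:3])c1>>C[C@@H:5]1[CH:1]=[CH:2][CH2:6][C@H:8](Cc2cccc(F)c2)[O:3]1`, C5 carries a methyl group. In the hydrogen member, `[CH2:6]=[CH:2][CH:1]=[CH2:5].Fc1cccc(C[CH:8]=[O:3])c1>>Fc1cccc(C[C@H:8]2[CH2:6][CH:2]=[CH:1][CH2:5][O:3]2)c1`, C5 carries hydrogen in its place, and nothing else differs. In both members C8, the carbonyl carbon, carries a methylene group joined to a fluorophenyl ring. The bonds drawn as forming are C6-C8 and C5-O3, and they close a six-membered ring that holds O3. C2-C1 rises to a double bond, while C6-C2, C1-C5 and C8-O3 each drop to a single bond. C5 is one end of the new carbon-oxygen bond, and the methyl group stands directly on it.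

The forecaster reasoned that a methyl group on a diene end would be a donor and would push up the filled frontier orbital of the diene. It expected the gap to the empty orbital of the carbonyl to shrink, and that should bring the barrier down. Some cost should come from a methyl group on the carbon that must approach the oxygen. The forecaster judged that the electronic help would outweigh this cost. The forecaster concluded that the methyl member would have the lower barrier and guessed a figure for the gap.

The level is ωB97M-V/def2-TZVP//B3LYP-D3(BJ)/def2-SVP in the gas phase, the energies are given in electronic energy and a barrier is counted from the separated molecules, unless something else is named. On the direction of the effect, the blind forecast that the methyl member would have the lower barrier holds: the barrier in electronic energy above the separated molecules at ωB97M-V/def2-TZVP//B3LYP-D3(BJ)/def2-SVP in the gas phase for the methyl member, 20.4 kcal/mol, is lower than that for the hydrogen member, 24.2 kcal/mol. Expressed as a difference, the barrier in electronic energy above the separated molecules at ωB97M-V/def2-TZVP//B3LYP-D3(BJ)/def2-SVP in the gas phase of the methyl member lies 3.8 kcal/mol below that of the hydrogen member. The blind forecast of 1.5 kcal/mol for the gap by which the methyl member would lie below the other, both barriers taken in electronic energy above the separated molecules at ωB97M-V/def2-TZVP//B3LYP-D3(BJ)/def2-SVP in the gas phase, came out 2.3 kcal/mol too small.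

The next place to look is the transition state of each member, where the reacting atoms form a ring of six atoms in an endo arrangement. By bond order is meant the Wiberg bond order in the IAO basis, by charge the IAO charge, at B3LYP-D3(BJ)/def2-SVP. The methyl group stands on C5. The bonds to ask about are C5-O3, at the substituted carbon, and the other forming bond, C6-C8. Of these two bonds, C6-C8 is further along than C5-O3 at the transition state of the methyl member. How evenly do the two new bonds change in each member? The synchronicity at the transition state of the hydrogen member, 0.83, is larger than that at the transition state of the methyl member, 0.75. Turning to the shares of bond change and to C6 and C8, the two members are about the same in the mean share of their change in bond order that the two forming bonds have made, the charge on C6 and the charge on C8, all at the transition state.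

Now the atoms of the bond at the substituted carbon. At C5, the charge on C5 at the transition state of the methyl member, 0.03 e, is more positive than that at the transition state of the hydrogen member, -0.13 e. The other atom of that bond is O3, and here the charge on O3 at the transition state of the hydrogen member, -0.46 e, is more positive than that at the transition state of the methyl member, -0.49 e.

How far along the path do the two transition states stand? The transition state is central in both members. The step ends at the ring product in both members, and the reaction energy in electronic energy between the separate, relaxed molecules of the two sides at ωB97M-V/def2-TZVP//B3LYP-D3(BJ)/def2-SVP in the gas phase for the methyl member, -30.0 kcal/mol, is lower than that for the hydrogen member, -28.5 kcal/mol. The barriers can also be read at the level used for the geometries, and there the barrier in electronic energy above the separated molecules at B3LYP-D3(BJ)/def2-SVP in the gas phase for the hydrogen member, 17.5 kcal/mol, is higher than that for the methyl member, 13.4 kcal/mol.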